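`C[CH:6]=[C:1]=O.O=[C:8]=[CH:4]C(F)(F)F`

Reading the drawing before anything else: a methyl group and one hydrogen sit on C6 of `C[CH:6]=[C:1]=O`, with C1 next door carrying its oxygen, and a trifluoromethyl group and one hydrogen sit on C4 of `O=[C:8]=[CH:4]C(F)(F)F`, with C8 next door carrying its oxygen. The product side is `C[C@H:6]1[C:1](=O)[C@H:4](C(F)(F)F)[C:8]1=O`. The step drawn here, read from left to right, is a [2+2] cycloaddition of two ketenes to a cyclobutane-1,3-dione. Each left-hand molecule is a ketene, a carbon-carbon double bond sharing its central carbon with a carbon-oxygen double bond. The right-hand molecule is one four-membered ring of carbon atoms, with two ketone groups across the ring from each other. Two bonds are new on the product side. C6-C8 joins the methyl-bearing carbon to the oxygen-bearing carbon of the other ketene, and C1-C4 joins the oxygen-bearing carbon of the methyl-bearing ketene to the carbon with the trifluoromethyl group. No bond is gone outright: C6-C1 drops to a single bond, and C4-C8 drops to a single bond. In the product, C1 and C8 are the ketone carbons, and each lies between C6 and C4. Both C6 and C4 are drawn as stereocentres. All energies are electronic energies in the gas phase; both levels are run on one set of geometries, from B3LYP-D3(BJ)/def2-SVP; reaction energies are differences between the separate, relaxed molecules of the two sides. From B3LYP/def2-SVP to B3LYP-D3(BJ)/def2-SVP this step's reaction energy goes from -22.2 kcal/mol to -27.7 kcal/mol, a shift of -5.5 kcal/mol. Within the class, over 52 counted steps, the shift has its median at -7.3 kcal/mol; -7.9 kcal/mol to -5.2 kcal/mol holds eight of ten; not among those counted, this step lies inside that span. Given a further step of the class, the reaction energy at B3LYP-D3(BJ)/def2-SVP is estimated as the one at B3LYP/def2-SVP less 7.3 kcal/mol; 2.1 kcal/mol is the margin, as far as that span reaches from the median; such a margin covers the move from one level to the other and says nothing of the error left at the second. Worked on this step, -22.2 kcal/mol less 7.3 kcal/mol makes -29.5 kcal/mol, where B3LYP-D3(BJ)/def2-SVP gives -27.7 kcal/mol; the two values lie 1.8 kcal/mol apart, inside the margin.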